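Trust the drawing and nothing beyond it: `CO[C:3]1=[CH:2][C@:5](C)([C:4](C)=O)[CH:7]=[CH:1]1>>CO[C:3]1=[CH:1][C@@H:7]([C:4](C)=O)[C:5](C)=[CH:2]1`. Which groups sit on the reacting atoms? C5 carries a methyl group and the acetyl group, whose carbonyl carbon is C4. C5 has C2 and C7 as its ring neighbours, and each of these carries one hydrogen, as does C1. C3 bears the methoxy group and stands next to C2 and C1. The ring is five-membered and holds two double bonds. On the left, C3-C2 and C7-C1 are the double bonds; on the right, C5-C2 and C1-C3 are. Does the methyl group move? The drawing leaves it on C5, while C7 ends up holding its hydrogen and the acetyl group. C4-C7 forms and C4-C5 breaks. The step drawn here, read from left to right, is a [1,5]-sigmatropic shift of an acyl group around a cyclopentadiene ring.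

What might a mind make of this from the structures alone? The forecaster pictured C4-C5 loosening into an acyl fragment paired with a ring fragment. It reasoned that both fragments would be stabilized and that the barrier would stay below that of a plain carbon-carbon homolysis. It argued that a full sigma bond would still have to break before the new one had developed much, so the climb should stay costly. The forecaster reasoned that the acetyl group would have to pull away from C5 before it could reach C7, so that C4-C5 would change ahead of C4-C7. It expected two stages along the path. The forecaster judged that a stabler product and a breaking bond already stretched at the saddle point would put the transition state centrally.

The next questions go to the path itself. Unless something else is named, an energy here is an electronic energy at B3LYP-D3(BJ)/def2-SVP in the gas phase, and a barrier is counted from the minimum at the reactant end of the path. Bond orders are Wiberg bond orders in the IAO basis and charges are IAO charges.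

Where do C4-C7 and C4-C5 stand near the start of the stretch? At 2% of the stretch of the path in which the bonds change the electronic energy at B3LYP-D3(BJ)/def2-SVP in the gas phase is 4.6 kcal/mol above the minimum at the reactant end of the path, with C4-C7 at 2.27 Å (bond order 0.08), C4-C5 at 1.59 Å (0.85).

Where does the transition state lie? The transition state comes at 50% of the stretch of the path in which the bonds change. On the placing of this saddle point, the blind forecast that the transition state would be central holds: the two forming and breaking bonds have made 48% of their change in bond order at the transition state, on average: by that measure (under 40% early, over 60% late) it is central; where it lies on the way, in per cent of the stretch, is another measure.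

Do C4-C5 and C4-C7 change together or one after the other? The blind forecast that C4-C5 would change before C4-C7 along the path has the numbers leaning its way: they put C4-C5 ahead, though not by enough on every measure for a firm call. C4-C5 reaches half of its change at 48% of the stretch of the path in which the bonds change, and C4-C7 reaches half of its change at 54% of that stretch.

How many stages does the path have? The blind forecast that the path would run in two stages does not hold: the path runs in one stage.

How high is the climb? The calculation gives a 20.5 kcal/mol barrier in electronic energy above the minimum at the reactant end of the path at ωB97M-V/def2-TZVP//B3LYP-D3(BJ)/def2-SVP in the gas phase. Beside it stands an 18.0 kcal/mol barrier in electronic energy above the minimum at the reactant end of the path at B3LYP-D3(BJ)/def2-SVP in the gas phase. The blind forecast of 32.0 kcal/mol for the barrier in electronic energy above the minimum at the reactant end of the path at B3LYP-D3(BJ)/def2-SVP in the gas phase lies 14.0 kcal/mol over the calculated value.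

Near the close of the stretch, what remains of C4-C5, and how firm is C4-C7? At 98% of the stretch of the path in which the bonds change the electronic energy at B3LYP-D3(BJ)/def2-SVP in the gas phase is 0.1 kcal/mol below the minimum at the reactant end of the path, with C4-C7 at 1.57 Å (bond order 0.88), C4-C5 at 2.27 Å (0.07). At 98% of that stretch the path is not yet at its end: the energy there lies 6.3 kcal/mol above the minimum at the product end of the path. The whole step comes out with a -6.4 kcal/mol reaction energy in electronic energy between the minima at the two ends of the path at B3LYP-D3(BJ)/def2-SVP in the gas phase.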